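Question: for the ring contraction `O=C[c:9]1[cH:6][n:7][cH:8][nH:2]1>>[H]/[N:2]=[CH:8]/[N:7]1[CH:6]=[C:9]1C=O`, how high is the barrier, and how does the number move when the level of theory is changed on the same optimised structures?

Answer. Two bonds are exchanged at C9. C9-N7 forms and C9-N2 breaks. In the reactant `O=C[c:9]1[cH:6][n:7][cH:8][nH:2]1` the atoms N2, C8, N7, C6 and C9 make up a five-membered ring, and C9 carries the aldehyde group. C9 is bonded to N2 and to C6, while N7 lies across the ring, bonded to C6 and C8. When C9 lets go of N2 and bonds to N7, the atoms C9, C6 and N7 close a three-membered ring. The fragment made of C8 and N2 is left outside that ring, attached through N7, and the product is `[H]/[N:2]=[CH:8]/[N:7]1[CH:6]=[C:9]1C=O`. In the drawing of the product, C8-N2 rises to a double bond, and N2 keeps its hydrogen. At the saddle point the reacting atoms form a ring of four atoms.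

The structures alone give no energy for this exchange. Three questions are open. How high is the barrier at the level at which the saddle point and the two minima were optimised? What do the other levels give as single points on those structures? Which way does each of them move the number?

The convention comes before any energy: the level is B3LYP-D3(BJ)/def2-SVP in the gas phase and the energies are given in electronic energy, unless something else is named; a barrier is counted from the minimum at the reactant end of the path.

For the geometry's own level the calculation gives a 114.9 kcal/mol barrier in electronic energy above the minimum at the reactant end of the path at B3LYP-D3(BJ)/def2-SVP in the gas phase. The product end of the path then lies at a 102.6 kcal/mol reaction energy in electronic energy between the minima at the two ends of the path at B3LYP-D3(BJ)/def2-SVP in the gas phase.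

The next level in line has the same name apart from the dispersion term. Here the calculation gives a 114.8 kcal/mol barrier in electronic energy above the minimum at the reactant end of the path at B3LYP/def2-SVP//B3LYP-D3(BJ)/def2-SVP in the gas phase, and for the product end a 102.2 kcal/mol reaction energy in electronic energy between the minima at the two ends of the path at B3LYP/def2-SVP//B3LYP-D3(BJ)/def2-SVP in the gas phase. As for the shift, in electronic energy in the gas phase, the change from B3LYP-D3(BJ)/def2-SVP to B3LYP/def2-SVP//B3LYP-D3(BJ)/def2-SVP moves the barrier, counted from the minimum at the reactant end of the path, by 0.0 kcal/mol, which counts as about the same.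

The two remaining levels change both the functional and the basis set. With the one taken up next, the calculation gives a 118.8 kcal/mol barrier in electronic energy above the minimum at the reactant end of the path at M06-2X/def2-TZVP//B3LYP-D3(BJ)/def2-SVP in the gas phase, beside a 97.6 kcal/mol reaction energy in electronic energy between the minima at the two ends of the path at M06-2X/def2-TZVP//B3LYP-D3(BJ)/def2-SVP in the gas phase. In electronic energy in the gas phase, the change from B3LYP-D3(BJ)/def2-SVP to M06-2X/def2-TZVP//B3LYP-D3(BJ)/def2-SVP raises the barrier, counted from the minimum at the reactant end of the path, by 3.9 kcal/mol.

For the fourth level the calculation gives a 117.5 kcal/mol barrier in electronic energy above the minimum at the reactant end of the path at ωB97M-V/def2-TZVP//B3LYP-D3(BJ)/def2-SVP in the gas phase, beside a 98.7 kcal/mol reaction energy in electronic energy between the minima at the two ends of the path at ωB97M-V/def2-TZVP//B3LYP-D3(BJ)/def2-SVP in the gas phase. In electronic energy in the gas phase, the change from B3LYP-D3(BJ)/def2-SVP to ωB97M-V/def2-TZVP//B3LYP-D3(BJ)/def2-SVP raises the barrier, counted from the minimum at the reactant end of the path, by 2.6 kcal/mol.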